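All the forecaster saw were the structures, the bonds that change, the level and the medium; it saw no number of the calculation. The step as drawn is `COc1ccc([C:4]2=[CH:8][CH2:5][S:7](=O)(=O)[C@H:3]2C)cc1>>COc1ccc(/[C:4]([CH:8]=[CH2:5])=[CH:3]/C)cc1.O=[S:7]=O`. As drawn, from left to right, this step is a cheletropic loss of sulfur dioxide from a 3-sulfolene to a diene.

The reactant holds a five-membered ring with sulfur in it, and the sulfur carries two oxygens. In that ring S7 is bonded to C3 and to C5. C3 carries a methyl group, C5 is a plain methylene, and C4 carries the aryl ring with its methoxy group. C4 and C8 share the ring double bond. Reading across the arrow, C5-S7 and C3-S7 break. C5-C8 rises to a double bond, C4-C3 rises to a double bond, and C8-C4 drops to a single bond. Sulfur dioxide leaves, and what stays is an open chain of C3, C4, C8 and C5, with the methyl group still on C3 and the aryl ring still on C4. The drawing leaves open how far each carbon-sulfur bond has stretched at the transition state, and how high that point stands.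

The forecaster reasoned that the methyl group and conjugation through C4 into the aryl ring would stabilise C3 as its bond to S7 stretched, but it was mistaken about the aryl ring, which sits on the middle carbon of the developing allyl unit and cannot delocalise a charge or radical at C3. It thought, also mistakenly, that the bare methylene C5 would get only ordinary allylic stabilisation from C8, when in fact a charge or radical at C5 can spread through the double bond into the aryl ring. It concluded that C3-S7 would be broken further than C5-S7 at the transition state, and it guessed a length for each bond. The forecaster pictured one concerted event with an energy balance leaning uphill, and it concluded that the transition state should be central. The forecaster assumed that the aryl and methyl groups would lower the barrier only modestly, and it guessed a single figure for that barrier in electronic energy.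

Start with the geometry, the part a chemist can picture from the drawing. The ring has C5-S7 at 1.83 Å at the reactant end of the path and C3-S7 at 1.85 Å. Next comes the transition state. The optimised structure has C5-S7 at 2.48 Å at the transition state. The forecast of 2.30 Å for C5-S7 is 0.18 Å shorter than the calculated value. On the side of the methyl group it has C3-S7 at 2.17 Å. The forecast of 2.55 Å for C3-S7 is 0.38 Å longer than the calculated value. C5-S7 at the transition state, 2.48 Å, is longer than C3-S7, 2.17 Å.

Then the energy of the step. For the energies, the level is PBE0-D3(BJ)/def2-SVP//B3LYP-D3(BJ)/def2-SVP in the gas phase and the energies are given in electronic energy, unless something else is named; a barrier is counted from the minimum at the reactant end of the path. The step carries a 15.4 kcal/mol reaction energy in electronic energy between the minima at the two ends of the path at PBE0-D3(BJ)/def2-SVP//B3LYP-D3(BJ)/def2-SVP in the gas phase. The calculation gives a barrier in electronic energy above the minimum at the reactant end of the path at PBE0-D3(BJ)/def2-SVP//B3LYP-D3(BJ)/def2-SVP in the gas phase that comes to 30.7 kcal/mol. The blind forecast of 35.0 kcal/mol for the barrier in electronic energy above the minimum at the reactant end of the path at PBE0-D3(BJ)/def2-SVP//B3LYP-D3(BJ)/def2-SVP in the gas phase lies 4.3 kcal/mol over the calculated value.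

Last comes the bookkeeping on the bonds. By bond order is meant the Wiberg bond order in the IAO basis, by charge the IAO charge, at B3LYP-D3(BJ)/def2-SVP. How far have the bonds come at this point? The two bonds to sulfur come out as C5-S7 with a bond order of 0.27 at the transition state and C3-S7 with a bond order of 0.43. The carbon frame of the diene shows C5-C8 with a bond order of 1.46, C4-C3 with a bond order of 1.24 and C8-C4 with a bond order of 1.42. The charges are the next thing to look at, atom by atom. The sulfur has a charge of 1.90 e on S7 at the reactant end of the path and a charge of 1.50 e on S7 at the transition state. C5 has a charge of -0.44 e on C5 at the reactant end of the path and a charge of -0.30 e on C5 at the transition state. C3 has a charge of -0.28 e on C3 at the reactant end of the path and a charge of -0.19 e on C3 at the transition state. C5-S7 has made 65% of its change in bond order, and C3-S7 has made 44% of its change in bond order. The two breaking bonds have made 54% of their change in bond order on average. C5-S7 is further along than C3-S7 at the transition state. The step comes with a synchronicity of 0.81 at the transition state. Along the path the bonds change in one stage. As for the position of this point on the path, the blind forecast that the transition state would be central holds: this is a central transition state.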